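Start with the bonds that have to change in this step, and read them off the drawing: `O=[S@:7]1[CH2:3][CH:1]=[CH:9][C@H:6](c2ccccc2Cl)[O:4]1>>O=[S:7]=[O:4].Clc1ccccc1/[CH:6]=[CH:9]\[CH:1]=[CH2:3]`. Two bonds break, C3-S7 and C6-O4, and you will find no pair of atoms joined on the right that was apart on the left.

Walk around the ring on the left: it has six members, S7, C3, C1, C9, C6 and O4. S7 carries a second oxygen outside the ring and is joined to C3 on one side and to O4 on the other. C1 and C9 share the double bond of the ring, and C6 carries a benzene ring with chlorine on the carbon next to the point of attachment. C3 is the ring carbon bound to S7, and C6 is the ring carbon bound to O4. Break both of those bonds and the ring is gone, with S7 and O4 on one side and the four carbons on the other.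

Now look at the right side, where you have two molecules. S7 leaves with both of its oxygens, and the carbons C3, C1, C9 and C6 stay joined as a chain. C3-C1 rises to a double bond, C9-C6 rises to a double bond, and C1-C9 drops to a single bond, while O4-S7 rises to a double bond. The step drawn here, read from left to right, is a retro-hetero-Diels-Alder loss of sulfur dioxide from a sultine to a diene.

We now walk along the path, and you need two conventions for that. Charges are IAO charges and bond orders are Wiberg bond orders in the IAO basis. Also, energies are given in electronic energy at B3LYP-D3(BJ)/def2-SVP in the gas phase, unless something else is named, and a barrier is counted from the minimum at the reactant end of the path.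

Keep your eye on C3-S7 and C6-O4, the two bonds that break. 1% into the stretch of the path in which the bonds change, the electronic energy at B3LYP-D3(BJ)/def2-SVP in the gas phase stands at 10.5 kcal/mol above the minimum at the reactant end of the path; C3-S7 is 1.89 Å long (bond order 0.80), C6-O4 is 1.47 Å long (0.89).

Where does the transition state lie? The transition state comes at 42% of the stretch of the path in which the bonds change. How far have the bond changes come there? Judged by how far the bond changes have come at the transition state, 52% on average (under 40% early, over 60% late), the transition state is central; the per cent of the stretch says where it lies on the way, which is another measure. The path runs in one stage.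

How high is the barrier? The climb comes out as a barrier of 24.6 kcal/mol in electronic energy above the minimum at the reactant end of the path at B3LYP-D3(BJ)/def2-SVP in the gas phase. Beside it stands a barrier of 29.8 kcal/mol in electronic energy above the minimum at the reactant end of the path at ωB97M-V/def2-TZVP//B3LYP-D3(BJ)/def2-SVP in the gas phase.

On the other side of the transition state, look again at C3-S7 and C6-O4. 74% into the stretch of the path in which the bonds change, the electronic energy at B3LYP-D3(BJ)/def2-SVP in the gas phase stands at 17.7 kcal/mol above the minimum at the reactant end of the path; C3-S7 is 2.50 Å long (bond order 0.18), C6-O4 is 2.38 Å long (0.09).

At 74% of that stretch the path is not yet at its end: the energy there lies 8.4 kcal/mol above the minimum at the product end of the path. The step as a whole has a reaction energy in electronic energy between the minima at the two ends of the path at B3LYP-D3(BJ)/def2-SVP in the gas phase that comes to 9.3 kcal/mol.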